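How much does the barrier of this step depend on the kind of calculation, and what should I allow for on the next step of its kind?

Look first at what sits on the reacting atoms in `[BH3-:8][NH3+:6].C[Si](C)(C)C[C:5](C)=[O:9]>>[BH2:8][NH2:6].C[Si](C)(C)C[C@@H:5](C)[OH:9]`. The step drawn here, read from left to right, is a transfer of two hydrogens from an amine borane to a carbonyl group. In the ammonia borane, B8 bears three hydrogens, H8 among them, and a formal negative charge. N6, bonded to B8, bears three hydrogens, H6 among them, and a formal positive charge. In the ketone, the carbonyl carbon C5 bears a methyl group and a methylene group, and that methylene group carries the trimethylsilyl group, which places silicon one carbon away from C5. O9 is the carbonyl oxygen and bears no hydrogen. B8-H8 breaks and H8-C5 forms; H6-N6 breaks and H6-O9 forms. C5-O9 drops to a single bond. The new alcohol has the former H8 on C5, now a stereocentre, and a hydroxyl group at O9, while the neutral boron product has two hydrogens on B8 and two on N6.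

The geometries come from B3LYP-D3(BJ)/def2-SVP; the barriers, electronic energies in the gas phase, count from the separated molecules. +6.7 kcal/mol: by so much this step's barrier moves from B3LYP-D3(BJ)/def2-SVP, 2.6 kcal/mol, to ωB97M-V/def2-TZVP, 9.3 kcal/mol. Of its class 53 steps are computed alike: for them that move has a median of +5.4 kcal/mol, and eight of ten lie between +5.1 kcal/mol and +6.2 kcal/mol: this step lies over the upper end of that span. For a next step computed alike expect the barrier at ωB97M-V/def2-TZVP within 0.8 kcal/mol of its barrier at B3LYP-D3(BJ)/def2-SVP plus the class's median: eight of ten or more of the counted steps lay inside. This step's own barriers, 2.6 kcal/mol at B3LYP-D3(BJ)/def2-SVP and 9.3 kcal/mol at ωB97M-V/def2-TZVP, differ by 6.7 kcal/mol; once the median is added the distance is 1.3 kcal/mol (the sum: 8.0 kcal/mol): outside the allowance. This step is one of the 53 steps counted.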